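`CO[c:1]1o[cH:7][cH:6][cH:9]1.O=C[C:4](F)=[CH2:5]`

Student: How high is the barrier for this cycloaddition, and how far does the number depend on the level that is named with it?

Tutor: Begin with the bonds. Two new bonds have to be made: C1-C5 forms and C7-C4 forms. No bond is broken outright. In the furan, C1-C9 drops to a single bond and C6-C7 drops to a single bond, while C9-C6 rises to a double bond. In the alkene partner, C5-C4 drops to a single bond.

Now place the groups. The diene is `CO[c:1]1o[cH:7][cH:6][cH:9]1`, a five-membered ring in which C1 carries the methoxy group and C7 carries a hydrogen. The other molecule is `O=C[C:4](F)=[CH2:5]`, where C4 bears both the fluorine and the aldehyde group and C5 is the methylene end. The methylene end therefore joins the methoxy-bearing carbon, and the substituted C4 joins C7. The product is `CO[C@@:1]12O[C@@H:7]([CH:6]=[CH:9]1)[C@@:4](F)(C=O)[CH2:5]2`, with the ring oxygen as a bridge from C1 to C7.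

At the saddle point the reacting atoms C1, C9, C6, C7, C4 and C5 form a ring of six atoms, and the arrangement is endo, with the fluorinated aldehyde s-cis. The saddle point and the minima on both sides were optimised at B3LYP-D3(BJ)/def2-SVP, and every other level is a single point on those geometries.

Two questions are open. How high is the barrier at the geometry's own level? What do the other levels give for the same step?

One convention is needed beforehand: barriers are counted from the separated molecules; unless something else is named they are given in electronic energy, in the gas phase, at B3LYP-D3(BJ)/def2-SVP.

For the climb to the saddle point the calculation finds a 13.7 kcal/mol barrier in electronic energy above the separated molecules at B3LYP-D3(BJ)/def2-SVP in the gas phase. The step as a whole comes with a -11.4 kcal/mol reaction energy in electronic energy between the separate, relaxed molecules of the two sides at B3LYP-D3(BJ)/def2-SVP in the gas phase.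

What does the dispersion term contribute to that barrier? Here, at B3LYP-D3(BJ)/def2-SVP, in electronic energy, the D3(BJ) dispersion term lowers the barrier, counted from the separated molecules, by 8.5 kcal/mol.

Next keep the basis set and leave that term out. The single points yield a 22.2 kcal/mol barrier in electronic energy above the separated molecules at B3LYP/def2-SVP//B3LYP-D3(BJ)/def2-SVP in the gas phase. Beside it stands a -3.3 kcal/mol reaction energy in electronic energy between the separate, relaxed molecules of the two sides at B3LYP/def2-SVP//B3LYP-D3(BJ)/def2-SVP in the gas phase.

Then change the basis set as well. Now the result is a 21.0 kcal/mol barrier in electronic energy above the separated molecules at B3LYP/6-31G(d)//B3LYP-D3(BJ)/def2-SVP in the gas phase. The reaction energy that belongs to it is a -6.0 kcal/mol reaction energy in electronic energy between the separate, relaxed molecules of the two sides at B3LYP/6-31G(d)//B3LYP-D3(BJ)/def2-SVP in the gas phase.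

How does this last level stand against the geometry's own? As for the shift, going from B3LYP-D3(BJ)/def2-SVP to B3LYP/6-31G(d)//B3LYP-D3(BJ)/def2-SVP, in electronic energy in the gas phase, raises the barrier, counted from the separated molecules, by 7.2 kcal/mol.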